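We begin with the ring of atoms in which the bonds change, and the step that holds it goes on the board: `COC(=O)[N:9]=[N+:4]=[N-:5].C/[CH:6]=[CH:3]/C1CCC1>>COC(=O)[N:9]1[N:4]=[N:5][C@@H:6](C)[C@@H:3]1C1CCC1`. The step drawn here, read from left to right, is a 1,3-dipolar cycloaddition of an azide to an alkene. At the saddle point the reacting atoms form a ring of five atoms: N9, N4, N5, C6 and C3.

Let us walk round it on the drawn structures. N9 carries the methoxycarbonyl group and is joined to N4, which bears the formal positive charge. N5, at the end of the chain, bears the formal negative charge. On the alkene, C6 carries the methyl group and C3 carries the cyclobutyl ring. Two bonds form, N9-C3 and N5-C6. N9-N4 drops to a single bond, and C3-C6 drops to a single bond.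

The saddle point and the minima on both sides are optimised at B3LYP-D3(BJ)/def2-SVP, and each other level we write up is a single point on those geometries. How high is the barrier at the geometry's own level? What does each other level give for this saddle point, and how large is the shift against the geometry's own level? What reaction energy stands beside each barrier?

What follows is electronic energy at B3LYP-D3(BJ)/def2-SVP in the gas phase, with each barrier counted from the separated molecules, wherever nothing else is named. Our starting number for the climb is a barrier of 12.0 kcal/mol in electronic energy above the separated molecules at B3LYP-D3(BJ)/def2-SVP in the gas phase. Beside it we write a -31.6 kcal/mol reaction energy in electronic energy between the separate, relaxed molecules of the two sides at B3LYP-D3(BJ)/def2-SVP in the gas phase.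

Now the other levels, one at a time: two further basis sets on the functional we began with, then two basis sets on a second functional.

Next on the board stands a barrier of 10.4 kcal/mol in electronic energy above the separated molecules at B3LYP-D3(BJ)/6-31G(d)//B3LYP-D3(BJ)/def2-SVP in the gas phase. The same single point carries a -33.4 kcal/mol reaction energy in electronic energy between the separate, relaxed molecules of the two sides at B3LYP-D3(BJ)/6-31G(d)//B3LYP-D3(BJ)/def2-SVP in the gas phase. Set against B3LYP-D3(BJ)/def2-SVP, B3LYP-D3(BJ)/6-31G(d)//B3LYP-D3(BJ)/def2-SVP lowers the barrier, counted from the separated molecules, by 1.6 kcal/mol; both barriers are in electronic energy in the gas phase.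

For the second basis set we write a barrier of 16.3 kcal/mol in electronic energy above the separated molecules at B3LYP-D3(BJ)/def2-TZVP//B3LYP-D3(BJ)/def2-SVP in the gas phase. Its partner in the right-hand column is a -24.4 kcal/mol reaction energy in electronic energy between the separate, relaxed molecules of the two sides at B3LYP-D3(BJ)/def2-TZVP//B3LYP-D3(BJ)/def2-SVP in the gas phase. Set against B3LYP-D3(BJ)/def2-SVP, B3LYP-D3(BJ)/def2-TZVP//B3LYP-D3(BJ)/def2-SVP raises the barrier, counted from the separated molecules, by 4.3 kcal/mol; both barriers are in electronic energy in the gas phase.

Turning to the second functional, we have a barrier of 18.2 kcal/mol in electronic energy above the separated molecules at ωB97X-D/6-311+G(d,p)//B3LYP-D3(BJ)/def2-SVP in the gas phase. Next to that number goes a -35.0 kcal/mol reaction energy in electronic energy between the separate, relaxed molecules of the two sides at ωB97X-D/6-311+G(d,p)//B3LYP-D3(BJ)/def2-SVP in the gas phase. Set against B3LYP-D3(BJ)/def2-SVP, ωB97X-D/6-311+G(d,p)//B3LYP-D3(BJ)/def2-SVP raises the barrier, counted from the separated molecules, by 6.2 kcal/mol; both barriers are in electronic energy in the gas phase.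

The remaining basis set brings us to a barrier of 21.4 kcal/mol in electronic energy above the separated molecules at ωB97X-D/def2-TZVP//B3LYP-D3(BJ)/def2-SVP in the gas phase. Beside it stands a -31.2 kcal/mol reaction energy in electronic energy between the separate, relaxed molecules of the two sides at ωB97X-D/def2-TZVP//B3LYP-D3(BJ)/def2-SVP in the gas phase. Set against B3LYP-D3(BJ)/def2-SVP, ωB97X-D/def2-TZVP//B3LYP-D3(BJ)/def2-SVP raises the barrier, counted from the separated molecules, by 9.4 kcal/mol; both barriers are in electronic energy in the gas phase.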